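`C[S@@:1]([CH2:8][C:5](c1ncco1)=[CH2:7])=[O:3]>>C[S:1][O:3][CH2:7][C:5](c1ncco1)=[CH2:8]`

`COC(=O)C[C:5](=[CH2:7])[CH2:8][S@@:1](C)=[O:3]>>COC(=O)C[C:5]([CH2:7][O:3][S:1]C)=[CH2:8]`

Each of the two reactions drawn here, read from left to right, is a [2,3]-sigmatropic rearrangement of an allylic sulfoxide or selenoxide (the Mislow-Evans type).

The two structures differ in a single group, the one on C5: the oxazol-2-yl member carries an oxazole ring there, joined through the carbon between its ring oxygen and ring nitrogen, and the (methoxycarbonyl)methyl member carries a methylene group that bears a methyl ester. Each reactant is an allylic sulfoxide: S1 bears a methyl group and O3 and is bonded to the methylene carbon C8; C8 is bonded to C5, and C5 is joined by a double bond to the terminal methylene carbon C7. In both reactions the new bond C7-O3 forms and C8-S1 breaks. In the same step C7-C5 drops to a single bond, C5-C8 rises to a double bond and S1-O3 drops to a single bond. The reacting atoms S1, O3, C7, C5 and C8 form a ring of five atoms at the transition state. C5 neither forms nor breaks a bond, and the varied group stands on it, next to both C7 and C8. Each product is an allylic sulfenate ester: S1 bears the methyl group and O3, O3 is bonded to C7, and C8 is the terminal methylene carbon of the new double bond.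

No lower barrier is named where the two lie within 1.0 kcal/mol; electronic energy and the gas phase hold for every barrier here; either member's barrier starts from the reactant at its lowest located minimum; both levels are asked on one set of geometries, optimised at B3LYP-D3(BJ)/def2-SVP. For the oxazol-2-yl member the barrier at B3LYP/def2-SVP is 15.7 kcal/mol, for the (methoxycarbonyl)methyl member it is 17.7 kcal/mol, a gap of 2.0 kcal/mol with the oxazol-2-yl member as the lower. At B3LYP-D3(BJ)/def2-SVP, the oxazol-2-yl member has a barrier of 16.3 kcal/mol and the (methoxycarbonyl)methyl member one of 15.8 kcal/mol: the two lie 0.5 kcal/mol apart, too close to call. From B3LYP/def2-SVP to B3LYP-D3(BJ)/def2-SVP the oxazol-2-yl member's barrier moves by +0.6 kcal/mol and the (methoxycarbonyl)methyl member's by -1.9 kcal/mol; the gap between the two, counted as the (methoxycarbonyl)methyl member's barrier less the oxazol-2-yl member's, changes from +2.0 kcal/mol to -0.5 kcal/mol, by 2.5 kcal/mol. Taking the counted pairs of the class together, 156 pairs of 125 reactions, by size, the median move is 0.9 kcal/mol for a barrier and 0.5 kcal/mol for a gap, and eight gaps of ten move by 1.6 kcal/mol or less; of the 88 pairs whose gap is called at B3LYP/def2-SVP, the order is kept at B3LYP-D3(BJ)/def2-SVP by 72, turned round by none and too close to call for 16; this pair is among those counted. When a further pair of the class is taken up, the gap at B3LYP/def2-SVP stands for the gap at B3LYP-D3(BJ)/def2-SVP, give or take 1.6 kcal/mol in eight cases of ten; a single barrier moves further, though by less than twice as much: 0.9 kcal/mol in the median against 0.5 kcal/mol; none of these numbers says how accurate either level is. Here the gap moves by 2.5 kcal/mol and so lies beyond the 1.6 kcal/mol that eight of ten keep; the oxazol-2-yl member has the lower barrier at B3LYP/def2-SVP; at B3LYP-D3(BJ)/def2-SVP the two are too close to call.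

How often such an estimate holds was counted on some computed cases of the class; for further cases it may hold less often.

The barriers are better taken from ωB97M-V/def2-TZVP, which on the same geometries gives 27.7 kcal/mol for the oxazol-2-yl member and 29.9 kcal/mol for the (methoxycarbonyl)methyl member. By those values the oxazol-2-yl member has the lower barrier.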